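`C/[N+:8]([O-:5])=[CH:2]/c1ccccc1Cl.C[C:7]#[C:3]CO`

We begin with the ring at the centre of the board: five atoms, C2, N8, O5, C3 and C7, joined up in that order and closed from C7 back to C2. Here is the step as drawn, with those labels on the atoms: `C/[N+:8]([O-:5])=[CH:2]/c1ccccc1Cl.C[C:7]#[C:3]CO>>C[N:8]1[O:5][C:3](CO)=[C:7](C)[C@H:2]1c1ccccc1Cl`. As drawn, from left to right, this step is a 1,3-dipolar cycloaddition of a nitrone to an alkyne.

Let us read the left side slowly, atom by atom. In one molecule, C2 bears a hydrogen and a benzene ring, and that ring has a chlorine on the carbon next to the point of attachment. C2 is double-bonded to N8. N8 carries a methyl group and a formal positive charge, and O5, bonded to N8, carries the formal negative charge. In the other molecule, C7 and C3 are joined by a triple bond; C7 bears a methyl group and C3 a hydroxymethyl group.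

Now the right side. We see a five-membered ring with the nitrogen and the oxygen side by side, and each of the groups we just named stays on its atom. Two bonds form, C2-C7 and O5-C3. C2-N8 drops to a single bond, and C7-C3 drops from a triple to a double bond. O5 and N8 stay joined as drawn.

Two conventions go on the board now. Unless the sentence names something else, read every energy as electronic energy at B3LYP-D3(BJ)/def2-SVP in the gas phase and every barrier as measured from the complex of the two partners. Further, by bond order is meant the Wiberg bond order in the IAO basis, by charge the IAO charge.

We put a ruler on C2 and C7, and on O5 and C3: 3% into the stretch of the path in which the bonds change, the electronic energy at B3LYP-D3(BJ)/def2-SVP in the gas phase stands at 13.3 kcal/mol above the complex of the two partners; C2-C7 is 2.62 Å long (bond order 0.06), O5-C3 is 2.50 Å long (0.06).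

Where does the transition state lie? The transition state is reached at 41% of the stretch of the path in which the bonds change.

How high is that point? We find a barrier of 24.7 kcal/mol above the complex of the two partners, in electronic energy at B3LYP-D3(BJ)/def2-SVP in the gas phase. Beside it we write a barrier of 25.2 kcal/mol above the complex of the two partners, in electronic energy at ωB97M-V/def2-TZVP//B3LYP-D3(BJ)/def2-SVP in the gas phase.

How far have the two forming bonds, C2-C7 and O5-C3, come at the transition state? Early or late is judged here by the bond orders: on average the two forming bonds have come 35% of their way at the transition state (early under 40%, late over 60%), which makes it early; the place on the way, in per cent of the stretch, is a second measure.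

The path runs in one stage.

Then we put the ruler on C2 and C7 again, and on O5 and C3: 97% into the stretch of the path in which the bonds change, the electronic energy at B3LYP-D3(BJ)/def2-SVP in the gas phase stands at 14.9 kcal/mol below the complex of the two partners; C2-C7 is 1.57 Å long (bond order 0.93), O5-C3 is 1.48 Å long (0.92).

From the point at 97% of that stretch the energy has 12.0 kcal/mol yet to fall to the minimum at the product end of the path. The calculation gives a reaction energy of -26.9 kcal/mol between the minima at the two ends of the path, in electronic energy at B3LYP-D3(BJ)/def2-SVP in the gas phase.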